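Begin with the ring of atoms in which the bonds change, and read it off the reaction as drawn: `CCC/[CH:3]=[CH:2]/[CH2:4][O:7][C:6](SC)=[S:9]>>CCC[C@@H:3]([CH:2]=[CH2:4])[S:9][C:6](SC)=[O:7]`. What do you see? Walk along the chain from the sulfur: S9 is doubly bonded to C6, C6 carries O7, O7 is joined to C4, C4 to C2, and C2 is doubly bonded to C3. That makes six atoms, with C3 and S9 still unconnected. Which bonds must change to reach the right-hand side? One bond forms, S9-C3, and one breaks, O7-C4. Does the drawing ask for anything else? Yes. C6-O7 rises to a double bond, and S9-C6 drops to a single bond. C4-C2 rises to a double bond, and C2-C3 drops to a single bond. Now look at where the sulfur lands: on C3, two bonds along from C4. The methylthio group stays on C6, and the propyl chain stays on C3.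

As drawn, from left to right, this step is a [3,3] rearrangement of an O-allylic thiono compound to the S-allylic thiolo compound, drawn as one step.

So what have you got to work with? The saddle point and the minima on both sides were optimised at B3LYP-D3(BJ)/def2-SVP, and at that saddle point the reacting atoms form a ring of six atoms, in a chair. Every other level you meet here is a single point on those structures. That leaves two open questions. How high does the saddle point stand above the reactant at each level? And how far does each of those numbers stand from the one at the level that found the structures?

The setting, unless another is named: electronic energy, B3LYP-D3(BJ)/def2-SVP, the gas phase, with a barrier measured from the reactant at its lowest located minimum. Start with the level that found the structures, which gives a barrier of 23.1 kcal/mol above the reactant at its lowest located minimum, in electronic energy at B3LYP-D3(BJ)/def2-SVP in the gas phase. The first single point brings a barrier of 25.7 kcal/mol above the reactant at its lowest located minimum, in electronic energy at PBE0-D3(BJ)/def2-TZVP//B3LYP-D3(BJ)/def2-SVP in the gas phase. The second returns a barrier of 29.6 kcal/mol above the reactant at its lowest located minimum, in electronic energy at M06-2X/def2-TZVP//B3LYP-D3(BJ)/def2-SVP in the gas phase. Keep going, and the third comes out with a barrier of 29.3 kcal/mol above the reactant at its lowest located minimum, in electronic energy at ωB97X-D/def2-TZVP//B3LYP-D3(BJ)/def2-SVP in the gas phase. The fourth leaves you with a barrier of 28.6 kcal/mol above the reactant at its lowest located minimum, in electronic energy at ωB97M-V/def2-TZVP//B3LYP-D3(BJ)/def2-SVP in the gas phase.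

What about the two ends of the path? Where does the product stand relative to the reactant? Using the optimised minima directly, you get a reaction energy of -12.7 kcal/mol between the reactant and the product, each at its lowest located minimum, in electronic energy at B3LYP-D3(BJ)/def2-SVP in the gas phase. Taking the single points in the order you just heard, the first shows a reaction energy of -14.0 kcal/mol between the reactant and the product, each at its lowest located minimum, in electronic energy at PBE0-D3(BJ)/def2-TZVP//B3LYP-D3(BJ)/def2-SVP in the gas phase. The second shows a reaction energy of -12.3 kcal/mol between the reactant and the product, each at its lowest located minimum, in electronic energy at M06-2X/def2-TZVP//B3LYP-D3(BJ)/def2-SVP in the gas phase. Next comes a reaction energy of -13.7 kcal/mol between the reactant and the product, each at its lowest located minimum, in electronic energy at ωB97X-D/def2-TZVP//B3LYP-D3(BJ)/def2-SVP in the gas phase. The list closes with a reaction energy of -13.9 kcal/mol between the reactant and the product, each at its lowest located minimum, in electronic energy at ωB97M-V/def2-TZVP//B3LYP-D3(BJ)/def2-SVP in the gas phase.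

Now back to the saddle point and the second question. How far does each barrier stand from the starting number? Begin where the barriers began: set against B3LYP-D3(BJ)/def2-SVP, PBE0-D3(BJ)/def2-TZVP//B3LYP-D3(BJ)/def2-SVP raises the barrier, counted from the reactant at its lowest located minimum, by 2.6 kcal/mol; both barriers are in electronic energy in the gas phase. Turn to the next one: set against B3LYP-D3(BJ)/def2-SVP, M06-2X/def2-TZVP//B3LYP-D3(BJ)/def2-SVP raises the barrier, counted from the reactant at its lowest located minimum, by 6.5 kcal/mol; both barriers are in electronic energy in the gas phase. For the third, set against B3LYP-D3(BJ)/def2-SVP, ωB97X-D/def2-TZVP//B3LYP-D3(BJ)/def2-SVP raises the barrier, counted from the reactant at its lowest located minimum, by 6.2 kcal/mol; both barriers are in electronic energy in the gas phase. And for the fourth, set against B3LYP-D3(BJ)/def2-SVP, ωB97M-V/def2-TZVP//B3LYP-D3(BJ)/def2-SVP raises the barrier, counted from the reactant at its lowest located minimum, by 5.5 kcal/mol; both barriers are in electronic energy in the gas phase.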